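Start with what sits on the reacting atoms in `CS(=O)(=O)/[CH:3]=[CH:8]/[CH:1]=[CH2:2].FC(F)[CH:6]=[O:5]>>CS(=O)(=O)[C@H:3]1[CH:8]=[CH:1][CH2:2][O:5][C@@H:6]1C(F)F`. C3 carries the methylsulfonyl group, and C2 is the methylene end of the diene chain. On the other partner, C6 is the carbonyl carbon and carries the difluoromethyl group, and O5 is its oxygen. Which bonds must change? The new bonds are C3-C6 and C2-O5. C3-C8 drops to a single bond, C1-C2 drops to a single bond and C6-O5 drops to a single bond, while C8-C1 rises to a double bond. The product is a six-membered ring holding one oxygen.

The step drawn here, read from left to right, is a hetero-Diels-Alder reaction of a diene with a heterodienophile.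

What height might you look for from the structures alone? The forecaster reasoned that the sulfonyl group would make the diene a poor electron donor. It reasoned that the difluoromethyl group would make the carbonyl very electrophilic, and that this would partly compensate. The forecaster judged that a carbonyl partner would be sluggish because its pi bond would be strong. It expected a barrier above that of an all-carbon cycloaddition. The forecaster also expected a downhill step because two new sigma bonds would replace two pi bonds. It thought the strong carbonyl pi bond would keep the step less downhill than the all-carbon case.

Now you need a convention. From here on, energies are given in electronic energy at ωB97M-V/def2-TZVP//B3LYP-D3(BJ)/def2-SVP in the gas phase and a barrier is counted from the separated molecules, unless something else is named. So what does the calculation give for this saddle point? You get a barrier that comes to 22.0 kcal/mol above the separated molecules, in electronic energy at ωB97M-V/def2-TZVP//B3LYP-D3(BJ)/def2-SVP in the gas phase. On the height of this saddle point, the blind forecast of 27.0 kcal/mol for the barrier in electronic energy above the separated molecules at ωB97M-V/def2-TZVP//B3LYP-D3(BJ)/def2-SVP in the gas phase came out 5.0 kcal/mol too high.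

But is that the only number you could quote? Walk through the kinds of energy. The first stop is a barrier that comes to 24.4 kcal/mol above the separated molecules, in electronic energy with zero-point energy at ωB97M-V/def2-TZVP//B3LYP-D3(BJ)/def2-SVP in the gas phase. Then comes a barrier that comes to 23.2 kcal/mol above the separated molecules, in enthalpy at ωB97M-V/def2-TZVP//B3LYP-D3(BJ)/def2-SVP in the gas phase. The free energy brings a barrier that comes to 39.1 kcal/mol above the separated molecules, in free energy (harmonic, 1 atm) at ωB97M-V/def2-TZVP//B3LYP-D3(BJ)/def2-SVP in the gas phase. Treating the low modes differently brings a barrier that comes to 39.2 kcal/mol above the separated molecules, in free energy (low modes after Grimme, 1 atm) at ωB97M-V/def2-TZVP//B3LYP-D3(BJ)/def2-SVP in the gas phase. The standard state is the reference concentration to which a free energy refers each molecule, and for dissolved molecules chemists take a fixed molarity. On that footing you have a barrier that comes to 37.2 kcal/mol above the separated molecules, in free energy (harmonic, 1 M) at ωB97M-V/def2-TZVP//B3LYP-D3(BJ)/def2-SVP in the gas phase, and with the low modes treated as before, a barrier that comes to 37.3 kcal/mol above the separated molecules, in free energy (low modes after Grimme, 1 M) at ωB97M-V/def2-TZVP//B3LYP-D3(BJ)/def2-SVP in the gas phase.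

Now move the zero. Where does the count begin if the two partners have already met? From their complex you read a barrier that comes to 27.0 kcal/mol above the complex of the two partners, in electronic energy at ωB97M-V/def2-TZVP//B3LYP-D3(BJ)/def2-SVP in the gas phase. On that same zero, the free energy stands at a barrier that comes to 30.0 kcal/mol above the complex of the two partners, in free energy (low modes after Grimme, 1 M) at ωB97M-V/def2-TZVP//B3LYP-D3(BJ)/def2-SVP in the gas phase. Counted from the complex of the two partners the barrier in electronic energy at B3LYP-D3(BJ)/def2-SVP in the gas phase is 10.4 kcal/mol higher than counted from the separated molecules. Keep basis-set superposition in mind: with a double-zeta basis, partners that sit close use each other's basis functions, so the complex and the saddle point both come out a few kcal/mol too low relative to the separated molecules.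

Where does the step lead? The two sides show a reaction energy of -34.2 kcal/mol between the separate, relaxed molecules of the two sides, in electronic energy at ωB97M-V/def2-TZVP//B3LYP-D3(BJ)/def2-SVP in the gas phase. The blind forecast of -18.0 kcal/mol for the reaction energy in electronic energy between the separate, relaxed molecules of the two sides at ωB97M-V/def2-TZVP//B3LYP-D3(BJ)/def2-SVP in the gas phase came out 16.2 kcal/mol too high. The path itself has a reaction energy of -25.6 kcal/mol between the minima at the two ends of the path, in electronic energy at ωB97M-V/def2-TZVP//B3LYP-D3(BJ)/def2-SVP in the gas phase. Its counterpart is a reaction energy of -23.6 kcal/mol between the minima at the two ends of the path, in electronic energy at B3LYP-D3(BJ)/def2-SVP in the gas phase. The path computed for this step runs through the exo saddle point.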